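The question is how high the barrier of the step `C=C[N:8]=[N+:2]=[N-:7].C[C:5]#[C:9]c1ncco1>>C=C[n:8]1[n:2][n:7][c:9](-c2ncco2)[c:5]1C` stands, and which number that word stands for. In the azide `C=C[N:8]=[N+:2]=[N-:7]`, N8 carries the vinyl group, N2 carries the formal positive charge and N7, at the open end of the chain, carries the formal negative one. In the alkyne `C[C:5]#[C:9]c1ncco1`, C5 and C9 are joined by the triple bond; C5 carries a methyl group and C9 carries the oxazole ring. Two bonds must form, N8-C5 and N7-C9, and these close a ring of N8, N2, N7, C9 and C5.

As drawn, from left to right, this step is a 1,3-dipolar cycloaddition of an azide to an alkyne.

The forecaster expected the methyl group on C5 to add a cost as it approached N8. The forecaster reasoned that the oxazole ring would conjugate with the triple bond and lower the alkyne's empty orbital; that would help N7 reach C9. The forecaster expected the vinyl group on N8 to temper the azide slightly. It concluded that the barrier should lie a little below that of a very unactivated alkyne. The forecaster reasoned that the reaction energy would come from turning a carbon-carbon triple bond and the azide's cumulated double bonds into a triazole ring. It expected conjugation of that ring with the oxazole and vinyl groups to add to the gain, and the lost conjugation of the alkyne with the oxazole should take a little back.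

For what follows, energies are given in electronic energy at ωB97M-V/def2-TZVP//B3LYP-D3(BJ)/def2-SVP in the gas phase, unless something else is named, and a barrier is counted from the complex of the two partners. The calculation finds a barrier in electronic energy above the complex of the two partners at ωB97M-V/def2-TZVP//B3LYP-D3(BJ)/def2-SVP in the gas phase that comes to 26.4 kcal/mol. The blind forecast of 24.0 kcal/mol for the barrier in electronic energy above the complex of the two partners at ωB97M-V/def2-TZVP//B3LYP-D3(BJ)/def2-SVP in the gas phase came out 2.4 kcal/mol too low.

Zero-point energy is the energy of vibration that every molecule retains at absolute zero. Counting it, the step shows a barrier in electronic energy with zero-point energy above the complex of the two partners at ωB97M-V/def2-TZVP//B3LYP-D3(BJ)/def2-SVP in the gas phase that comes to 26.2 kcal/mol. Going from electronic energy to electronic energy with zero-point energy at B3LYP-D3(BJ)/def2-SVP in the gas phase moves the barrier, counted from the complex of the two partners, by 0.2 kcal/mol, which counts as about the same.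

Enthalpy comes next, with a barrier in enthalpy above the complex of the two partners at ωB97M-V/def2-TZVP//B3LYP-D3(BJ)/def2-SVP in the gas phase that comes to 25.3 kcal/mol. Going from electronic energy to enthalpy at B3LYP-D3(BJ)/def2-SVP in the gas phase lowers the barrier, counted from the complex of the two partners, by 1.1 kcal/mol.

Free energy in the harmonic treatment brings a barrier in free energy (harmonic, 1 atm) above the complex of the two partners at ωB97M-V/def2-TZVP//B3LYP-D3(BJ)/def2-SVP in the gas phase that comes to 27.5 kcal/mol. Going from electronic energy to free energy (harmonic, 1 atm) at B3LYP-D3(BJ)/def2-SVP in the gas phase raises the barrier, counted from the complex of the two partners, by 1.1 kcal/mol. With the standard state changed, the harmonic treatment yields a barrier in free energy (harmonic, 1 M) above the complex of the two partners at ωB97M-V/def2-TZVP//B3LYP-D3(BJ)/def2-SVP in the gas phase that comes to 27.5 kcal/mol.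

Treating the low modes separately gives a barrier in free energy (low modes after Grimme, 1 atm) above the complex of the two partners at ωB97M-V/def2-TZVP//B3LYP-D3(BJ)/def2-SVP in the gas phase that comes to 27.1 kcal/mol. Going from electronic energy to free energy (low modes after Grimme, 1 atm) at B3LYP-D3(BJ)/def2-SVP in the gas phase moves the barrier, counted from the complex of the two partners, by 0.7 kcal/mol, which counts as about the same. The same treatment at the other standard state leaves a barrier in free energy (low modes after Grimme, 1 M) above the complex of the two partners at ωB97M-V/def2-TZVP//B3LYP-D3(BJ)/def2-SVP in the gas phase that comes to 27.1 kcal/mol.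

The path ends at the product `C=Cn1nnc(-c2ncco2)c1C`. The step closes with a -65.6 kcal/mol reaction energy in electronic energy between the minima at the two ends of the path at B3LYP-D3(BJ)/def2-SVP in the gas phase. The same step has a -69.0 kcal/mol reaction energy in electronic energy between the minima at the two ends of the path at ωB97M-V/def2-TZVP//B3LYP-D3(BJ)/def2-SVP in the gas phase. The blind forecast of -52.0 kcal/mol for the reaction energy in electronic energy between the minima at the two ends of the path at ωB97M-V/def2-TZVP//B3LYP-D3(BJ)/def2-SVP in the gas phase came out 17.0 kcal/mol too high.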